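`Br[C:6]([CH:3]=[CH2:9])=[CH2:5].c1csc([CH:4]=[O:1])c1>>Br[C:6]1=[CH:3][CH2:9][C@H:4](c2cccs2)[O:1][CH2:5]1`

Of the terminal methylene carbons of the bromodiene and the formyl carbon of the thiophene aldehyde, whose charge changes most toward the positive side on the way to the transition state?

As drawn, an open-chain diene with bromine on an inner carbon meets the carbonyl group of an aldehyde that hangs on a thiophene ring, and the product is a six-membered ring holding one oxygen. Two bonds form, C9-C4 and C5-O1, and no bond breaks. To name the two molecules, partner A is `[CH2:9]=[CH:3][C:6](=[CH2:5])Br`, which bears C3, C5, C6 and C9, and partner B is `[O:1]=[CH:4]c1cccs1`, which bears O1 and C4. In the calculation, where the path begins, the two partners lie side by side in one complex.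

Reactant end of the path, transition state, product end: in that order, the labelled atoms' IAO charges, at B3LYP-D3(BJ)/def2-SVP, in e: C9 -0.28, -0.29, -0.26; C3 -0.13, -0.09, -0.15; C6 -0.03, -0.09, -0.07; C5 -0.29, -0.12, -0.05; C4 0.24, 0.15, 0.09; O1 -0.40, -0.42, -0.39.

C5 is the terminal methylene carbon attached to C6, the carbon that bears bromine, and it is the diene end that meets the carbonyl oxygen; the largest shift toward positive charge among the labelled atoms on the way to the transition state is C5's: 0.17 e. For the bromodiene counted whole, bromine and hydrogens included, partner A as a whole bears a net charge of +0.17 e at the transition state: it has given up that much negative charge to the other partner.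

Again reactant end, transition state, product end of the path: the Wiberg orders (IAO basis, at B3LYP-D3(BJ)/def2-SVP) of the bonds that change: C9-C4 0.00, 0.43, 0.99; C5-O1 0.01, 0.44, 0.97; C3-C6 1.08, 1.42, 1.87; C9-C3 1.90, 1.41, 1.01; C6-C5 1.87, 1.40, 1.01; C4-O1 1.83, 1.38, 0.94.

The synchronicity at the transition state is 0.97: it is counted only over the bonds that form or break (C9-C4 and C5-O1), not over those that only change their order, and 1 would mean that all of them have gone through the same share of their change in bond order. The reacting atoms form a ring of six at the endo transition state, with C9-C4 on one side of it and C5-O1 on the other. The transition state has a single imaginary frequency of 571i cm-1; the stretching of the two forming bonds in that mode is shared about evenly: C9-C4 52%, C5-O1 48%.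

At C5 two of the changing bonds end, one to the carbonyl oxygen O1 and one to the bromine-bearing carbon C6. Reactant end of the path, transition state, product end: in that order, the sum of the Wiberg orders of the changing bonds that end at one atom: C5 (C5-O1 and C6-C5): 1.88, 1.84, 1.98, the transition state's neither the lowest nor the highest of the three by as much as 0.10.

For the approach of the aldehyde carbonyl group to the bromodiene, the computed path has a 27.9 kcal/mol barrier in electronic energy above the separated molecules at ωB97M-V/def2-TZVP//B3LYP-D3(BJ)/def2-SVP in the gas phase.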